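Let us start with what the drawing gives us. On the board stand the diene `C/[CH:6]=[CH:7]/[CH:4]=[CH:8]/OC` and its partner `C/[CH:9]=[CH:2]/[N+](=O)[O-]`. C8 carries the methoxy group and C6 a methyl group at the other end of the diene, while C4 and C7 between them carry only hydrogen. On the partner, C2 bears the nitro group and C9 a methyl group. C8-C2 forms and C6-C9 forms, so two new bonds link the molecules. C7-C4 rises to a double bond. C4-C8, C6-C7 and C9-C2 each drop to a single bond. The reacting atoms make a ring of six atoms, and the transition state we are discussing is the exo one.

From the structures one would expect the nitro group to lower the acceptor level of its alkene. One would also expect the methoxy group to raise the donor level of the diene. The forecaster reasoned that the saddle point should then sit clearly below that of an unactivated pair. It judged that the barrier should fall in the range of well-activated acyclic dienes. For the whole step the forecaster reasoned that two pi bonds becoming two sigma bonds in a new ring should release a great deal of energy. It expected lost conjugation at both groups to trim that release slightly, along with the substituents meeting in the product ring.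

Let us agree on the convention: barriers are counted from the separated molecules; unless something else is named they are given in electronic energy, in the gas phase, at ωB97M-V/def2-TZVP//B3LYP-D3(BJ)/def2-SVP. The calculation finds a barrier in electronic energy above the separated molecules at ωB97M-V/def2-TZVP//B3LYP-D3(BJ)/def2-SVP in the gas phase that comes to 14.5 kcal/mol. The blind forecast of 15.0 kcal/mol for the barrier in electronic energy above the separated molecules at ωB97M-V/def2-TZVP//B3LYP-D3(BJ)/def2-SVP in the gas phase came out 0.5 kcal/mol too high, which counts as a hit. For the whole step we write down a reaction energy in electronic energy between the separate, relaxed molecules of the two sides at ωB97M-V/def2-TZVP//B3LYP-D3(BJ)/def2-SVP in the gas phase that comes to -42.2 kcal/mol. The blind forecast of -38.0 kcal/mol for the reaction energy in electronic energy between the separate, relaxed molecules of the two sides at ωB97M-V/def2-TZVP//B3LYP-D3(BJ)/def2-SVP in the gas phase came out 4.2 kcal/mol too high.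

Now let us take that same saddle point through the kinds of energy. Zero-point energy is the vibrational energy that a molecule retains even at absolute zero. Including it, we have a barrier in electronic energy with zero-point energy above the separated molecules at ωB97M-V/def2-TZVP//B3LYP-D3(BJ)/def2-SVP in the gas phase that comes to 16.2 kcal/mol. Passing to enthalpy, we write a barrier in enthalpy above the separated molecules at ωB97M-V/def2-TZVP//B3LYP-D3(BJ)/def2-SVP in the gas phase that comes to 15.5 kcal/mol. Free energy enters with a barrier in free energy (harmonic, 1 atm) above the separated molecules at ωB97M-V/def2-TZVP//B3LYP-D3(BJ)/def2-SVP in the gas phase that comes to 29.7 kcal/mol. Treating the low modes differently brings us to a barrier in free energy (low modes after Grimme, 1 atm) above the separated molecules at ωB97M-V/def2-TZVP//B3LYP-D3(BJ)/def2-SVP in the gas phase that comes to 30.4 kcal/mol. Changing the standard state of the harmonic treatment yields a barrier in free energy (harmonic, 1 M) above the separated molecules at ωB97M-V/def2-TZVP//B3LYP-D3(BJ)/def2-SVP in the gas phase that comes to 27.8 kcal/mol. The low-mode treatment at that standard state leaves us with a barrier in free energy (low modes after Grimme, 1 M) above the separated molecules at ωB97M-V/def2-TZVP//B3LYP-D3(BJ)/def2-SVP in the gas phase that comes to 28.5 kcal/mol.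

Next comes the level of theory. Keeping the structures of the saddle point and of the minima on both sides as B3LYP-D3(BJ)/def2-SVP gave them, the barrier in electronic energy above the separated molecules in the gas phase is 6.3 kcal/mol at B3LYP-D3(BJ)/def2-SVP, 11.2 kcal/mol at B3LYP-D3(BJ)/def2-TZVP, 9.7 kcal/mol at M06-2X/6-31G(d), 15.0 kcal/mol at ωB97X-D/def2-TZVP and 14.5 kcal/mol at ωB97M-V/def2-TZVP. Taking the steps one at a time, going from B3LYP-D3(BJ)/def2-SVP to B3LYP-D3(BJ)/def2-TZVP//B3LYP-D3(BJ)/def2-SVP, in electronic energy in the gas phase, raises the barrier, counted from the separated molecules, by 4.8 kcal/mol. Going from B3LYP-D3(BJ)/def2-SVP to M06-2X/6-31G(d)//B3LYP-D3(BJ)/def2-SVP, in electronic energy in the gas phase, raises the barrier, counted from the separated molecules, by 3.4 kcal/mol. Third on our list, going from B3LYP-D3(BJ)/def2-SVP to ωB97X-D/def2-TZVP//B3LYP-D3(BJ)/def2-SVP, in electronic energy in the gas phase, raises the barrier, counted from the separated molecules, by 8.7 kcal/mol.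

Two media remain, each in two continuum models. Going from the gas phase to a conductor-like polarizable continuum model of acetonitrile at B3LYP-D3(BJ)/def2-SVP, in electronic energy, moves the barrier, counted from the separated molecules, by 0.8 kcal/mol, which counts as about the same. Beside it we note that going from the gas phase to the SMD (solvation model based on density) continuum model of acetonitrile at B3LYP-D3(BJ)/def2-SVP, in electronic energy, raises the barrier, counted from the separated molecules, by 1.5 kcal/mol. Turning to the other medium, going from the gas phase to a conductor-like polarizable continuum model of toluene at B3LYP-D3(BJ)/def2-SVP, in electronic energy, moves the barrier, counted from the separated molecules, by 0.5 kcal/mol, which counts as about the same. And at the end of the board, going from the gas phase to the SMD (solvation model based on density) continuum model of toluene at B3LYP-D3(BJ)/def2-SVP, in electronic energy, raises the barrier, counted from the separated molecules, by 1.7 kcal/mol.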